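`CC(C)/[CH:4]=[S+:8]/[O-:7].CO/[CH:1]=[CH:9]/C`

Let us draw the ring of five reacting atoms on the board and walk round it: C4, S8, O7, C1, C9, and back to C4. The step as drawn is `CC(C)/[CH:4]=[S+:8]/[O-:7].CO/[CH:1]=[CH:9]/C>>CO[C@H:1]1[O:7][S:8][C@H:4](C(C)C)[C@@H:9]1C`. The step drawn here, read from left to right, is a 1,3-dipolar cycloaddition of a sulfine (a thiocarbonyl oxide) to an alkene. This sulfine has two forms, and this step starts from the one with the larger group on carbon across from the oxygen; its barrier and reaction energy count from that form alone.

Now we read the structures. On the left, C4 carries the isopropyl group and one hydrogen and is doubly bonded to S8. S8 has a formal positive charge and holds O7, which has a formal negative charge. In the second partner, `C/[CH:9]=[CH:1]/OC`, C1 carries the methoxy group, C9 carries the methyl group, and the two are joined by a double bond. Two bonds form, C4-C9 and O7-C1, and these close the ring. C4-S8 drops to a single bond, and so does C9-C1. In the product, `CO[C@H:1]1[O:7][S:8][C@H:4](C(C)C)[C@@H:9]1C`, we find a ring of five atoms in which S8 stands between O7 and C4, C9 stands between C4 and C1, and C1 keeps the methoxy group. The transition state is endo, with the methyl group on C9 as the reference.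

We need two conventions to follow the atoms along the path. For all that comes now, unless the sentence names something else, read every energy as electronic energy at B3LYP-D3(BJ)/def2-SVP in the gas phase and every barrier as measured from the complex of the two partners. For the bonds, by bond order is meant the Wiberg bond order in the IAO basis, by charge the IAO charge.

We put our eye on C4-C9 and O7-C1. At 3% of the stretch of the path in which the bonds change, the electronic energy at B3LYP-D3(BJ)/def2-SVP in the gas phase is 6.6 kcal/mol above the complex of the two partners, with C4-C9 at 2.69 Å (bond order 0.07), O7-C1 at 2.70 Å (0.05).

Where on that stretch does the transition state lie? The transition state lies at 39% of the stretch of the path in which the bonds change. In the calculation it carries a 12.8 kcal/mol barrier in electronic energy above the complex of the two partners at B3LYP-D3(BJ)/def2-SVP in the gas phase. Beside it stands a 20.0 kcal/mol barrier in electronic energy above the complex of the two partners at ωB97M-V/def2-TZVP//B3LYP-D3(BJ)/def2-SVP in the gas phase. Look at C4-C9 and O7-C1 there: at 39% of the stretch of the path in which the bonds change, the electronic energy at B3LYP-D3(BJ)/def2-SVP in the gas phase is 12.8 kcal/mol above the complex of the two partners, with C4-C9 at 2.17 Å (bond order 0.40), O7-C1 at 2.39 Å (0.21).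

At 39% of that stretch the path is not yet at its end: the energy there lies 53.0 kcal/mol above the minimum at the product end of the path. The calculation finds a reaction energy that comes to -40.2 kcal/mol in electronic energy between the minima at the two ends of the path at B3LYP-D3(BJ)/def2-SVP in the gas phase.

Do C4-C9 and O7-C1 change together or one after the other? Along the path C4-C9 changes before O7-C1. Which of the two has come further at the transition state? At the transition state, C4-C9 is further along than O7-C1. At which places on the stretch do C4-C9 and O7-C1 each reach the middle of their change? C4-C9 reaches half of its change at 45% of the stretch of the path in which the bonds change, and O7-C1 reaches half of its change at 65% of that stretch. And by the bond orders, is the transition state early or late? Early or late is judged here by the bond orders: on average the two forming bonds have come 31% of their way at the transition state (early under 40%, late over 60%), which makes it early; the place on the way, in per cent of the stretch, is a second measure. The path runs in one stage. Oxidised sulfur needs a larger basis than def2-SVP. With the geometries unchanged, a better level, ωB97M-V/def2-TZVP, gives this step a reaction energy of -36.0 kcal/mol.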